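`C/[N:6]=[N+:2](\C)[N-:3]C(=O)C(F)(F)F.C[C:5]#[C:8]C>>C[N:6]1[N:2](C)[N:3](C(=O)C(F)(F)F)[C:8](C)=[C:5]1C`

`COC(=O)[N-:3]/[N+:2](C)=[N:6]/C.C[C:5]#[C:8]C>>COC(=O)[N:3]1[N:2](C)[N:6](C)[C:5](C)=[C:8]1C`

The pair shown is made of two reactions of a single class: each time, from left to right as drawn, a 1,3-dipolar cycloaddition of an azimine to an alkyne.

The trifluoroacetyl member and the methoxycarbonyl member share their alkyne and their chain of three nitrogens. On the left-hand side of each stand two molecules: the alkyne, with a methyl group on each of C5 and C8, and the azimine, a chain running N6, N2, N3, with a methyl group on N6 and another on N2. As drawn, N2 carries the positive charge and N3 the negative one. On the right-hand side of each stands one molecule with no formal charges, built on a ring of five atoms: N6, N2, N3, C8 and C5. That side has two bonds that the left-hand side lacks, N6-C5 and N3-C8. No bond is gone outright: N6-N2 drops to a single bond and C5-C8 drops to a double bond.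

One group changes from member to member, the one on N3. In the trifluoroacetyl member it is a carbonyl carbon bearing a trifluoromethyl group; in the methoxycarbonyl member it is a carbonyl carbon bearing a methoxy group. On the left-hand side the group stands on N3, the negatively charged end of the chain; on the right-hand side it stands on N3 as a ring atom bonded to N2 and C8. Its carbonyl carbon is bonded directly to this atom, whose bonds change, and the trifluoromethyl or methoxy part lies one bond further off.

Right-hand side less left-hand side, taken between the separate, relaxed molecules of the two sides: that is either member's reaction energy; lower means further towards the negative; at 1.0 kcal/mol or less apart, two reaction energies are too close to call; what is compared throughout is the electronic reaction energy in the gas phase; the same structures, those optimised at B3LYP-D3(BJ)/def2-SVP, are used at both levels.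

The reaction energies at M06-2X/def2-TZVP are -58.4 kcal/mol (the trifluoroacetyl member) and -59.7 kcal/mol (the methoxycarbonyl member): the methoxycarbonyl member is lower in reaction energy by 1.3 kcal/mol.

Taken at ωB97M-V/def2-TZVP, the reaction energy is -61.9 kcal/mol in the trifluoroacetyl member's case and -63.1 kcal/mol in the methoxycarbonyl member's; the methoxycarbonyl member's reaction energy is the lower of the two, by 1.2 kcal/mol.

The difference, the methoxycarbonyl member's reaction energy less the trifluoroacetyl member's, is itself a reaction energy: that of a formal exchange, the methoxycarbonyl member's reaction run forwards and the trifluoroacetyl member's run backwards.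

From M06-2X/def2-TZVP to ωB97M-V/def2-TZVP, -3.5 kcal/mol is the shift of the trifluoroacetyl member's reaction energy and -3.4 kcal/mol that of the methoxycarbonyl member's; the difference was -1.3 kcal/mol and becomes -1.2 kcal/mol: a change of 0.1 kcal/mol.

The count for this class covers 590 pairs built from 390 reactions: signs aside, the median is 2.8 kcal/mol for a reaction energy's shift and 0.3 kcal/mol for a difference's change, and 0.7 kcal/mol bounds the change in eight pairs out of ten; ranking is possible at M06-2X/def2-TZVP for 488 pairs: at ωB97M-V/def2-TZVP the ranking comes out the same in 459, opposite in none, too close to call in 29; this pair is one of the pairs counted for the class.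

On a further pair from this class, the difference at ωB97M-V/def2-TZVP can be put equal to the one at M06-2X/def2-TZVP, a rule that is off by 0.7 kcal/mol or less eight times out of ten; the lower member stays the lower in 459 of 488 pairs that can be ranked; a difference changes by 0.3 kcal/mol in the median, a reaction energy on its own shifts by 2.8 kcal/mol: at least twice as much; agreement between the two settings is counted; the accuracy of either level is a separate matter.

For this pair the rule is off by 0.1 kcal/mol, a miss within the 0.7 kcal/mol that covers eight pairs in ten; the ranking is the same both times: the methoxycarbonyl member lies lower at M06-2X/def2-TZVP and at ωB97M-V/def2-TZVP.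

How often such an estimate holds was counted on some computed cases of the class; for further cases it may hold less often.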